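`C=C[N:7]=[N+:4]=[N-:1].CC(=O)OCC[C:6]#[CH:5]>>C=C[n:7]1[n:4][n:1][c:6](CCOC(C)=O)[cH:5]1`

`C=C[N:7]=[N+:4]=[N-:1].CCCC[C:6]#[CH:5]>>C=C[n:7]1[n:4][n:1][c:6](CCCC)[cH:5]1`

The pair shown is made of two reactions of a single class: from left to right as drawn, a 1,3-dipolar cycloaddition of an azide to an alkyne each time.

The acetoxymethyl member and the propyl member start from the same azide, a chain of three nitrogens, N7, N4 and N1, with a vinyl group on N7. Each pairs it with a terminal alkyne, whose triple bond joins C5, the end carbon with its hydrogen, to C6, the inner carbon with the side chain. These two separate molecules make up the left-hand side of each reaction. The right-hand side of each is one molecule with a five-membered ring of three nitrogens and two carbons. Two bonds stand there that the left-hand side lacks: N7-C5 and N1-C6. As drawn, no bond is gone: C5-C6 and N4-N1 are present on both sides, and on the right both are ring bonds. The one group that is changed lies out along the side chain. C6 carries a methylene, and that methylene carries an acetoxymethyl group in the acetoxymethyl member and a propyl group in the propyl member. On both sides of each reaction, the changed group sits one carbon away from C6, an atom that gains a new bond.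

Both reaction energies are defined alike: the difference between the separate, relaxed molecules of the two sides, with the left-hand side subtracted; structures are not part of the comparison: reactants and products are those optimised at B3LYP-D3(BJ)/def2-SVP for both levels; which member has the lower, that is the more negative, reaction energy is said only for differences above 1.0 kcal/mol; neither the kind of energy nor the medium changes: each number is an electronic reaction energy in the gas phase.

Taken at B3LYP-D3(BJ)/def2-SVP, the reaction energy is -73.3 kcal/mol in the acetoxymethyl member's case and -71.7 kcal/mol in the propyl member's; the difference comes to 1.6 kcal/mol, and the lower value belongs to the acetoxymethyl member.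

At B3LYP-D3(BJ)/def2-TZVP, -64.9 kcal/mol is computed as the reaction energy of the acetoxymethyl member, -64.7 kcal/mol as that of the propyl member; with a difference of 0.2 kcal/mol no lower member is named.

The propyl member's reaction energy less the acetoxymethyl member's equals the energy of an exchange on paper, in which the propyl member's reaction runs forwards and the acetoxymethyl member's backwards.

Putting B3LYP-D3(BJ)/def2-TZVP in place of B3LYP-D3(BJ)/def2-SVP shifts the acetoxymethyl member's reaction energy by +8.4 kcal/mol and the propyl member's by +7.0 kcal/mol; the difference between the two changes by 1.4 kcal/mol, from +1.6 kcal/mol to +0.2 kcal/mol.

In this class, where 420 pairs of 327 reactions are counted, this change of level shifts a reaction energy by 8.3 kcal/mol and the difference within a pair by 0.5 kcal/mol, median sizes; in eight pairs out of ten the difference changes by at most 0.9 kcal/mol; for the 264 pairs that can be ranked at B3LYP-D3(BJ)/def2-SVP, the ranking at B3LYP-D3(BJ)/def2-TZVP is the same in 236, reversed in none and too close to call in 28; that count includes this pair.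

Given a further pair from this class, take the difference as it stands at B3LYP-D3(BJ)/def2-SVP and use that value at B3LYP-D3(BJ)/def2-TZVP: eight pairs out of ten stay within 0.9 kcal/mol; the lower member stays the lower in 236 of 264 pairs that can be ranked; single reaction energies are shifted at least twice as much, 8.3 kcal/mol against 0.5 kcal/mol in the median; the counts compare one setting with the other and give no verdict on either level.

This pair: a change of 1.4 kcal/mol in the difference, outside the 0.9 kcal/mol that covers eight pairs in ten; and a ranking is possible at B3LYP-D3(BJ)/def2-SVP (the acetoxymethyl member lower) but not at B3LYP-D3(BJ)/def2-TZVP.

How often such an estimate holds was counted on some computed cases of the class; for further cases it may hold less often.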